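Read as drawn, the azide `CC[N:9]=[N+:1]=[N-:7]` carries an ethyl group on N9, and its end nitrogen N7 bears no substituent. In the alkyne `[CH:6]#[C:8]CC1OCCO1`, C6 carries a hydrogen atom, and C8 carries a methylene group that leads to a cyclic acetal. That acetal is a five-membered ring with two oxygen atoms. The reaction as drawn is `CC[N:9]=[N+:1]=[N-:7].C1COC(C[C:8]#[CH:6])O1>>CC[n:9]1[n:1][n:7][c:8](CC2OCCO2)[cH:6]1`. As drawn, from left to right, this step is a 1,3-dipolar cycloaddition of an azide to an alkyne. Two bonds form, N9-C6 and N7-C8, so N9, N1, N7, C8 and C6 close a ring.

The forecaster reasoned that the cost of bending the linear azide and the linear alkyne toward the ring would set the barrier. It reasoned that the ethyl azide would act as a normal alkyl azide, and it thought the saturated group on C8 would leave the alkyne a simple terminal alkyne. The forecaster concluded that neither partner would bring any activation to lower the barrier. On the energy of the whole step, the forecaster reasoned that two pi bonds would be traded for two new nitrogen-carbon sigma bonds. It expected a negative reaction energy, with the aromatic ring of the product adding to the gain.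

For the height of the barrier a convention comes first: what follows is electronic energy at ωB97M-V/def2-TZVP on geometries from B3LYP-D3(BJ)/def2-SVP in the gas phase, with each barrier counted from the separated molecules, wherever nothing else is named. The calculation finds a barrier that comes to 20.0 kcal/mol in electronic energy above the separated molecules at ωB97M-V/def2-TZVP//B3LYP-D3(BJ)/def2-SVP in the gas phase. The blind forecast of 25.5 kcal/mol for the barrier in electronic energy above the separated molecules at ωB97M-V/def2-TZVP//B3LYP-D3(BJ)/def2-SVP in the gas phase was 5.5 kcal/mol too high.

The separated molecules are one possible zero, and the complex of the two partners is another. Counted from that complex, the same saddle point carries a barrier that comes to 22.6 kcal/mol in electronic energy above the complex of the two partners at ωB97M-V/def2-TZVP//B3LYP-D3(BJ)/def2-SVP in the gas phase. The distance between the two zeros can also be read on the level used for the geometries. Counted from the complex of the two partners the barrier in electronic energy at B3LYP-D3(BJ)/def2-SVP in the gas phase is 3.7 kcal/mol higher than counted from the separated molecules. One caution: in a basis of this size each partner borrows the other's basis functions once the two are close, which lowers the complex and the transition state by a few kcal/mol against the separated molecules (basis-set superposition).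

The same structures can then be taken through other levels. Level after level on the same structures (the saddle point and the minima on both sides, from B3LYP-D3(BJ)/def2-SVP), the barrier in electronic energy above the separated molecules in the gas phase reads 14.7 kcal/mol at B3LYP-D3(BJ)/def2-SVP, 18.2 kcal/mol at B3LYP-D3(BJ)/def2-TZVP, 20.1 kcal/mol at ωB97X-D/6-311+G(d,p) and 20.0 kcal/mol at ωB97M-V/def2-TZVP. Two of these steps can be set against the starting level on their own. Set against B3LYP-D3(BJ)/def2-SVP, B3LYP-D3(BJ)/def2-TZVP//B3LYP-D3(BJ)/def2-SVP raises the barrier, counted from the separated molecules, by 3.5 kcal/mol; both barriers are in electronic energy in the gas phase. In the same comparison, set against B3LYP-D3(BJ)/def2-SVP, ωB97X-D/6-311+G(d,p)//B3LYP-D3(BJ)/def2-SVP raises the barrier, counted from the separated molecules, by 5.4 kcal/mol; both barriers are in electronic energy in the gas phase.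

Continuum media come last. Going from the gas phase to a conductor-like polarizable continuum model of acetonitrile at B3LYP-D3(BJ)/def2-SVP, in electronic energy, raises the barrier, counted from the separated molecules, by 1.7 kcal/mol. A second treatment of that medium is also available. Going from the gas phase to the SMD (solvation model based on density) continuum model of acetonitrile at B3LYP-D3(BJ)/def2-SVP, in electronic energy, moves the barrier, counted from the separated molecules, by 0.7 kcal/mol: the two values count as about the same. One further medium completes the comparison. Going from the gas phase to the SMD (solvation model based on density) continuum model of toluene at B3LYP-D3(BJ)/def2-SVP, in electronic energy, moves the barrier, counted from the separated molecules, by 0.3 kcal/mol: the two values count as about the same.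

There remains the far end of the path. The step ends on a -74.1 kcal/mol reaction energy in electronic energy between the minima at the two ends of the path at ωB97M-V/def2-TZVP//B3LYP-D3(BJ)/def2-SVP in the gas phase. The calculation also reports a -73.1 kcal/mol reaction energy in electronic energy between the minima at the two ends of the path at B3LYP-D3(BJ)/def2-SVP in the gas phase. The separated molecules give a -76.7 kcal/mol reaction energy in electronic energy between the separate, relaxed molecules of the two sides at ωB97M-V/def2-TZVP//B3LYP-D3(BJ)/def2-SVP in the gas phase. The blind forecast of -61.0 kcal/mol for the reaction energy in electronic energy between the separate, relaxed molecules of the two sides at ωB97M-V/def2-TZVP//B3LYP-D3(BJ)/def2-SVP in the gas phase was 15.7 kcal/mol too high.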